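How high is the barrier in this step? Before the number comes the step itself, and we read it atom by atom: `[Pd:3](<-[P:5](c1ccccc1)(c1ccccc1)c1ccccc1)([Cl:2])[C@@H:4](C(OC)=O)[CH2:6]c1c(-c2cnco2)ccc(NC(=O)C(NC(C)(C)C)=O)c1>>[PdH:3]<-1(<-[P:5](c2ccccc2)(c2ccccc2)c2ccccc2)([Cl:2])<-[CH:4](C(OC)=O)=[CH:6]1c1cc(NC(=O)C(=O)NC(C)(C)C)ccc1-c1cnco1`

What happens here is the loss of a beta hydrogen from a palladium alkyl to the metal. The ligands of Pd3 at the start include triphenylphosphine and chloride. P5 carries three phenyl rings, and in the start drawing Pd3 has three partners: P5, Cl2 and C4. C4 carries a methyl ester and one hydrogen of its own. C6 carries H6 and a benzene ring, and that ring has an oxazole ring on the position next to C6 and, further round, an oxalamide chain ending in a tert-butyl group.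

Behind both geometries and energies stands the neural network potential OrbMol v2. Those substituents stay as they are through the step, and the action sits at Pd3, C4, C6 and H6. As drawn, Pd3-H6 forms, and C6-H6 breaks; C6 joins Pd3 as part of the bound alkene. C4-C6 is drawn as a single bond at the start and as a double bond at the end, where both carbons hold Pd3 side-on.

The drawing leaves three things open. Does H6 already touch the metal at the start? The drawing leaves it out, but at the start H6 and C6 are already held by Pd3, an agostic contact. Which atoms face each other across Pd3? On Pd3, C4 lies opposite P5 at the start and the former H6 opposite Cl2 at the end; rearranged forms were not computed. How do the ester and the benzene ring sit on the new alkene? The bound alkene ends with its two groups on opposite sides of the double bond.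

Now the shape at the three points, beginning with the hydrogen on the move. In the starting form C6-H6 is 1.22 Å, at the top of the barrier 1.65 Å. At the top of the barrier Pd3-H6 is 1.55 Å, in the final form 1.53 Å. Next come the two carbons on the metal. Pd3-C6 is 2.27 Å in the starting form and 2.24 Å at the top of the barrier. Pd3-C4 is 2.04 Å in the starting form, 2.15 Å at the top of the barrier and 2.29 Å in the final form. At the top of the barrier C4-C6 reads 1.41 Å; it is 1.48 Å in the starting form and 1.37 Å in the final form. The two remaining ligands complete the picture. Pd3-P5 is 2.34 Å in the starting form, 2.29 Å at the top of the barrier and 2.24 Å in the final form. Pd3-Cl2 goes from 2.31 Å through 2.35 Å at the top of the barrier to 2.38 Å.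

Last, the energies, and first their footing. OrbMol v2 was fitted to ωB97M-V/def2-TZVPD, and a small network taught at that level on like steps corrected the electronic energies. Zero-point energy is left out of the electronic energies, while a hydrogen moves in this step. Gas-phase electronic energy is meant, measured from the first minimum. To answer the question, the step crosses a 2.2 kcal/mol barrier. The path was traced from one starting conformer. The end lies at -0.6 kcal/mol against the start, which counts as level. In one direction, forward or back, the barrier lies near the method's error. This is a single step of the cycle, from a complex treated as already formed.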